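What do you see first in `C[C:6]1=[CH:2][CH2:7][N:5]=[N:1][CH2:9]1>>C[C:6]([CH:2]=[CH2:7])=[CH2:9].[N:5]#[N:1]`? The forecaster thought of the driving force: a nitrogen-nitrogen triple bond and a conjugated diene would both come out of this one ring. As drawn, from left to right, this step is a retro-Diels-Alder loss of dinitrogen from a 3,6-dihydropyridazine to a diene.

Read the drawing with me before we go on. The ring of the starting molecule has six atoms. N1 and N5 are joined by a double bond, C2 and C6 by another, and a methyl group stands on C6. Which bonds have to change? C7-N5 and C9-N1 break, C7-C2 and C6-C9 rise to double bonds, C2-C6 drops to a single bond, and N1-N5 rises to a triple bond.

What can you reason from that, with nothing but the drawing? The forecaster reasoned that a step so strongly exothermic should have an early transition state. That position would leave the breaking bonds stretched only moderately beyond their reactant lengths. How high should the barrier be? The forecaster argued that it should be lower than in an all-carbon ring breaking the same way, since the nitrogen-nitrogen pi system should be partly in place already and dinitrogen should be a very stable product. And the methyl group? The forecaster judged that its effect should be small, and that the two carbon-nitrogen distances should be nearly the same. It reasoned that C9-N1 might be marginally longer, on the mistaken premise that C9 should better stabilize developing charge or radical character; a positive charge or radical is in fact better stabilized at C7, from which it can spread onto the methyl-bearing C6.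

Now the calculation, and first its terms: energies are given in electronic energy at ωB97M-V/def2-TZVP//B3LYP-D3(BJ)/def2-SVP in the gas phase, unless something else is named, and a barrier is counted from the reactant at its lowest located minimum. For the whole step you get a -36.4 kcal/mol reaction energy in electronic energy between the separate, relaxed molecules of the two sides at ωB97M-V/def2-TZVP//B3LYP-D3(BJ)/def2-SVP in the gas phase. What about surroundings? Going from the gas phase to the SMD (solvation model based on density) continuum model of toluene at B3LYP-D3(BJ)/def2-SVP, in electronic energy, raises the barrier, counted from the reactant at its lowest located minimum, by 1.8 kcal/mol. Take a second medium: going from the gas phase to the SMD (solvation model based on density) continuum model of acetonitrile at B3LYP-D3(BJ)/def2-SVP, in electronic energy, raises the barrier, counted from the reactant at its lowest located minimum, by 3.0 kcal/mol. And how high is the barrier itself? Keeping the structures of the saddle point and of the minima on both sides as B3LYP-D3(BJ)/def2-SVP gave them, the barrier in electronic energy above the reactant at its lowest located minimum in the gas phase is 10.8 kcal/mol at B3LYP-D3(BJ)/def2-SVP, 9.1 kcal/mol at B3LYP-D3(BJ)/def2-TZVP, 13.4 kcal/mol at M06-2X/6-31G(d), 14.8 kcal/mol at ωB97X-D/6-311+G(d,p) and 13.9 kcal/mol at ωB97M-V/def2-TZVP. The blind forecast of 30.0 kcal/mol for the barrier in electronic energy above the reactant at its lowest located minimum at ωB97M-V/def2-TZVP//B3LYP-D3(BJ)/def2-SVP in the gas phase lies 16.1 kcal/mol over the calculated value.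

Turn to the geometry. On the N5 side of the ring the optimised structures have C7-N5 at 1.50 Å at the reactant end of the path and then C7-N5 at 1.84 Å at the transition state. The forecast of 2.05 Å for C7-N5 is 0.21 Å longer than the calculated value. The N1 side shows C9-N1 at 1.50 Å at the reactant end of the path and then C9-N1 at 1.85 Å at the transition state. The forecast of 2.08 Å for C9-N1 is 0.23 Å longer than the calculated value. Set the two side by side: C7-N5 at the transition state, 1.84 Å, and C9-N1, 1.85 Å, are about the same.

A word on terms: by bond order is meant the Wiberg bond order in the IAO basis, by charge the IAO charge, at B3LYP-D3(BJ)/def2-SVP. So how far have the bonds come? The carbon-nitrogen pair shows a C7-N5 bond order of 0.58 at the transition state and a C9-N1 bond order of 0.58. The carbon framework carries a C7-C2 bond order of 1.30, a C6-C9 bond order of 1.27 and a C2-C6 bond order of 1.53. Between the nitrogen atoms you find an N1-N5 bond order of 2.36. The two breaking bonds have made 40% of their change in bond order on average. At the transition state, C7-N5 and C9-N1 are about equally far along. The path runs in one stage, and along the path C7-N5 and C9-N1 change together. The blind forecast that the transition state would be early holds: the transition state is early.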